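Let us put the step on the board: `CC(=O)[N-:8][N+:4](C)=[CH2:6].CN(C)C(=O)[C:9]#[CH:3]>>CC(=O)[N:8]1[N:4](C)[CH2:6][CH:3]=[C:9]1C(=O)N(C)C`. The forecaster thought of the dipole ahead of anything else: a small molecule with a bare methylene end should be reactive by nature. As drawn, from left to right, this step is a 1,3-dipolar cycloaddition of an azomethine imine to an alkyne. Partner A is `[CH2:6]=[N+:4](C)[N-:8]C(C)=O`, which bears N4, C6 and N8, and partner B is `[CH:3]#[C:9]C(=O)N(C)C`, which bears C3 and C9.

Let us read along the drawing. It puts a negative charge on N8 and a positive charge on N4. An acetyl group sits on N8 and a methyl group on N4. The dimethylamide group sits on C9, and C3 carries a hydrogen. Two bonds form, C6-C3 and N8-C9. C6-N4 drops to a single bond. C3-C9 is drawn triple in partner B and double in the product. The product holds a five-membered ring.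

With that in front of us, we go back to the forecaster and take its reasoning slowly. The forecaster reasoned that the acetyl group would lower the energy of the dipole and weaken the nucleophilic character of N8. The forecaster reasoned that the dimethylamide group would polarize the triple bond and make C3 the electrophilic end. The forecaster judged the pairing as drawn, N8 with C9 and C6 with C3, to be electronically mismatched, since the natural preference would put N8 on C3. The forecaster reasoned that a mismatched pairing could draw no profit from a strongly uneven approach, so the two forming bonds should come out with similar lengths. The forecaster expected the mismatch to cost energy too, so the barrier should sit above that of the matched path. Between the two forming bonds, the forecaster expected C6-C3 to be the shorter, since the carbon end should be the more reactive terminus once the acetyl group had deactivated the nitrogen. The forecaster concluded that the saddle point should come early, because the alkyne carbons would stay close to linear, the forming bonds would be long and the triple bond would be just beginning to bend.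

Now we turn to the calculation, and we take the questions in the order the forecaster raised them: the height, then the lengths, then the look of the saddle point. What follows is electronic energy with zero-point energy at M06-2X/def2-TZVP on geometries from B3LYP-D3(BJ)/def2-SVP in the gas phase wherever nothing else is named, with each barrier counted from the separated molecules. We begin with the frontier orbitals of the two molecules on the board. Across the two partners, the gap from the HOMO of partner A to the LUMO of partner B at B3LYP-D3(BJ)/def2-SVP, 5.1 eV, and the gap from the HOMO of partner B to the LUMO of partner A at B3LYP-D3(BJ)/def2-SVP, 5.1 eV, are about the same.

How high is the climb? The calculation gives a barrier in electronic energy with zero-point energy above the separated molecules at M06-2X/def2-TZVP//B3LYP-D3(BJ)/def2-SVP in the gas phase that comes to 9.2 kcal/mol. The blind forecast of 14.0 kcal/mol for the barrier in electronic energy with zero-point energy above the separated molecules at M06-2X/def2-TZVP//B3LYP-D3(BJ)/def2-SVP in the gas phase was 4.8 kcal/mol too high. For the whole step we then write down a reaction energy in electronic energy with zero-point energy between the separate, relaxed molecules of the two sides at M06-2X/def2-TZVP//B3LYP-D3(BJ)/def2-SVP in the gas phase that comes to -57.0 kcal/mol.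

Now we look at the saddle point itself. It carries a single imaginary frequency of 331i cm-1, and C6-C3 makes up 87% of the stretching of the two forming bonds in the imaginary mode. Let us take the new carbon-carbon contact. The optimised structure has C6-C3 at 2.16 Å at the transition state. The forecast of 2.25 Å for C6-C3 was 0.09 Å too long, which counts as a hit. On the nitrogen side, the same structure has N8-C9 at 2.47 Å. The forecast of 2.35 Å for N8-C9 was 0.12 Å too short, which counts as a hit. Even so, the two forming bonds come out less similar in length than the forecaster expected. Beside these we write C6-C3 at 1.51 Å at the product end of the path and N8-C9 at 1.41 Å.

How far has each bond come? For that we need a scale. The charges are IAO charges and the bond orders are of Wiberg's kind, in the IAO basis, at B3LYP-D3(BJ)/def2-SVP. Along the path the bonds change in one stage, and along the path C6-C3 changes before N8-C9. The saddle point carries a bond order of 0.34 for C6-C3 at the transition state and a bond order of 0.18 for N8-C9. The two bonds already present in the reactants stand at a bond order of 1.41 for C6-N4 and a bond order of 2.51 for C3-C9. Charge moves between the molecules as well: partner A has given up 0.08 e of charge at the transition state, and partner B has taken up 0.08 e of charge at the transition state. We finish the board with the progress of the new bonds: C6-C3 has covered 33% of the way to its product bond order at the transition state, and N8-C9 has covered 16% of the way to its product bond order. On average the two forming bonds stand at 24% of their change in bond order. The blind forecast that the transition state would be early holds: the transition state is early.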